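The forecaster could see the structures, the bonds that change, the level and the medium, and it could see no number of the calculation. I begin with the same drawing. The reaction is `[BH3-:4][NH3+:3].C[C@@H](c1ccncc1)[CH:2]=[O:5]>>[BH2:4][NH2:3].C[C@@H](c1ccncc1)[CH2:2][OH:5]`. As drawn, from left to right, this step is a transfer of two hydrogens from an amine borane to a carbonyl group. Partner A is `[BH3-:4][NH3+:3]`, which bears N3, B4, H3 and H4, and partner B is `C[C@H]([CH:2]=[O:5])c1ccncc1`, which bears C2 and O5.

I read the left side. B4 bears three hydrogens, and one of them is H4. N3 bears three hydrogens, and one of them is H3. The drawing gives B4 a formal minus and N3 a formal plus. C2 is an aldehyde carbon with a double bond to O5. The carbon next to C2 carries a methyl group and a pyridine ring.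

Now the right side. B4 and N3 are still bonded to each other. Each keeps two hydrogens, and neither has a formal charge. The former H4 is bonded to C2 and the former H3 is bonded to O5. So I can write the changes down. Two bonds form, H3-O5 and H4-C2. Two break, H3-N3 and B4-H4. C2-O5 drops to a single bond.

Next comes the reasoning from the structures alone. The forecaster reasoned that H4 would be hydridic and C2 strongly electrophilic. It thought the pyridine ring might make C2 slightly readier to take a hydride. The forecaster reasoned that this polar match would help the step along. It also reasoned that the strong B4-H4 bond would cost energy. The partial charge separation in a cyclic transition state should cost energy too. The forecaster weighed these and concluded with one figure for the barrier.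

The forecaster pictured B4-H4 stretched at the transition state. It expected H4-C2 to be somewhat longer than that. H4 should stand roughly midway between B4 and C2. The forecaster reasoned that bond orders would change comparably on both sides. It concluded that the transition state would be central.

I take the energy now. Energies are given in electronic energy at ωB97M-V/def2-TZVP//B3LYP-D3(BJ)/def2-SVP in the gas phase, unless something else is named, and a barrier is counted from the separated molecules. The calculation gives a 12.6 kcal/mol barrier in electronic energy above the complex of the two partners at ωB97M-V/def2-TZVP//B3LYP-D3(BJ)/def2-SVP in the gas phase. Next comes a 1.8 kcal/mol barrier in electronic energy above the separated molecules at ωB97M-V/def2-TZVP//B3LYP-D3(BJ)/def2-SVP in the gas phase. The blind forecast of 24.0 kcal/mol for the barrier in electronic energy above the separated molecules at ωB97M-V/def2-TZVP//B3LYP-D3(BJ)/def2-SVP in the gas phase lies 22.2 kcal/mol over the calculated value.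

Now the two partners at the saddle point. On distortion, the electronic distortion energy of partner B at B3LYP-D3(BJ)/def2-SVP in the gas phase, 15.8 kcal/mol, is smaller than that of partner A, 18.7 kcal/mol. Against that stands an electronic interaction energy of -39.0 kcal/mol between the two distorted partners at the transition state at B3LYP-D3(BJ)/def2-SVP in the gas phase. On the orbitals, the gap from the HOMO of partner A to the LUMO of partner B at B3LYP-D3(BJ)/def2-SVP, 6.3 eV, is smaller than the gap from the HOMO of partner B to the LUMO of partner A at B3LYP-D3(BJ)/def2-SVP, 7.0 eV. The step as drawn ends at a -24.7 kcal/mol reaction energy in electronic energy between the separate, relaxed molecules of the two sides at ωB97M-V/def2-TZVP//B3LYP-D3(BJ)/def2-SVP in the gas phase.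

I move to the geometry. The saddle point has a single imaginary frequency of 686i cm-1. I start with the hydrogen on boron. Here the path gives B4-H4 at 1.23 Å at the reactant end of the path and B4-H4 at 1.37 Å at the transition state. The forecast of 1.36 Å for B4-H4 is 0.01 Å shorter than the calculated value and counts as a hit.

The carbon end of that hydrogen comes next. Here I find H4-C2 at 1.11 Å at the product end of the path and H4-C2 at 1.38 Å at the transition state. The forecast of 1.42 Å for H4-C2 is 0.04 Å longer than the calculated value and counts as a hit.

Now the other hydrogen. On the nitrogen side I read H3-N3 at 1.03 Å at the reactant end of the path and H3-N3 at 1.14 Å at the transition state. On the oxygen side I read H3-O5 at 0.97 Å at the product end of the path and H3-O5 at 1.39 Å at the transition state.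

Lengths are done, so I turn to electrons. The bond orders are of Wiberg's kind, in the IAO basis and the charges are IAO charges, at B3LYP-D3(BJ)/def2-SVP. Partner A has given up 0.28 e of charge at the transition state, and partner B has taken up 0.28 e of charge at the transition state. On boron I read B4 with a charge of -0.35 e at the reactant end of the path and B4 with a charge of -0.16 e at the transition state. On the carbonyl oxygen I read O5 with a charge of -0.38 e at the reactant end of the path and O5 with a charge of -0.55 e at the transition state.

The bond orders come now. The bond order of H4-C2 at the transition state, 0.43, is larger than that of H3-O5, 0.27. The bond order of B4-H4 at the transition state, 0.51, is smaller than that of H3-N3, 0.62. The two heavy-atom bonds show C2-O5 with a bond order of 1.39 at the transition state and B4-N3 with a bond order of 0.91.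

One question remains: how far has each bond come? B4-H4 has made 48% of its change in bond order, and H4-C2 has made 45% of its change in bond order. H3-O5 has made 29% of its change in bond order, and H3-N3 has made 28% of its change in bond order. The four forming and breaking bonds have made 38% of their change in bond order on average. Along the path the bonds change in one stage, with a synchronicity of 0.84 at the transition state. The blind forecast that the transition state would be central does not hold: this is an early transition state.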